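`C=CC[N+:7](=[CH2:8])[O-:2].C/[CH:6]=[CH:3]/C(F)(F)F`

Study notes, one nitrone and two alkenes. The nitrone `C=CC[N+:7](=[CH2:8])[O-:2]` is the same in both reactions and carries an allyl group on N7. Its carbon C8 bonds to C3 of the alkene and its oxygen O2 bonds to C6, closing a five-membered ring with N7. C3-C6 drops to a single bond, and C8-N7 drops to a single bond as well. C6 carries a methyl group in both alkenes. The one change sits on C3, an atom that takes a new bond: a trifluoromethyl group in `C/[CH:6]=[CH:3]/C(F)(F)F`, a methoxy group in `C/C=C/OC`. Both transition states are endo, with a ring of five reacting atoms. Endo and exo go by the alkene's methyl group here, and not by its trifluoromethyl or ether group.

The forecaster reasoned that O2 would be the nucleophilic end of the nitrone and C8 the electrophilic end. With methoxy on C3 it expected C6 to be the nucleophilic alkene carbon, and it reasoned that O2 would then meet a like partner. The forecaster expected the trifluoromethyl group to make C6 the electrophilic alkene carbon, and it reasoned that O2 would then attack a matched partner. The forecaster concluded that the trifluoromethyl member would have the lower barrier, and it guessed a size for the gap.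

The level is ωB97M-V/def2-TZVP//B3LYP-D3(BJ)/def2-SVP in the gas phase and the energies are given in electronic energy, unless something else is named; a barrier is counted from the separated molecules. The blind forecast that the trifluoromethyl member would have the lower barrier holds: the barrier in electronic energy above the separated molecules at ωB97M-V/def2-TZVP//B3LYP-D3(BJ)/def2-SVP in the gas phase for the trifluoromethyl member, 11.9 kcal/mol, is lower than that for the methoxy member, 19.2 kcal/mol. On the size of the gap, the blind forecast of 3.0 kcal/mol for the gap by which the trifluoromethyl member would lie below the other, both barriers taken in electronic energy above the separated molecules at ωB97M-V/def2-TZVP//B3LYP-D3(BJ)/def2-SVP in the gas phase, came out 4.3 kcal/mol too small. In the calculation, the barrier in electronic energy above the separated molecules at ωB97M-V/def2-TZVP//B3LYP-D3(BJ)/def2-SVP in the gas phase of the trifluoromethyl member lies 7.3 kcal/mol below that of the methoxy member.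

Now each transition state, bond by bond. Charges are IAO charges and bond orders are Wiberg bond orders in the IAO basis, at B3LYP-D3(BJ)/def2-SVP. The varied group stands on C3. The bond to ask about next is C8-C3. The share of its change in bond order that C8-C3 has made at the transition state of the methoxy member, 45%, is larger than that at the transition state of the trifluoromethyl member, 38%. Then the other new bond, along with the charges on the two nitrone end atoms: the two members are about the same in the share of its change in bond order that O2-C6 has made, the charge on C8 and the charge on O2, all at the transition state. Within the trifluoromethyl member, O2-C6 and C8-C3 are about equally far along at the transition state of the trifluoromethyl member.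

At the product end, the reaction energy in electronic energy between the separate, relaxed molecules of the two sides at ωB97M-V/def2-TZVP//B3LYP-D3(BJ)/def2-SVP in the gas phase for the methoxy member, -34.7 kcal/mol, is higher than that for the trifluoromethyl member, -36.1 kcal/mol. For comparison, the barrier in electronic energy above the separated molecules at B3LYP-D3(BJ)/def2-SVP in the gas phase for the methoxy member, 13.9 kcal/mol, is higher than that for the trifluoromethyl member, 6.0 kcal/mol.

That leaves the two alkene carbons. On C3, the charge on C3 at the transition state of the methoxy member, 0.02 e, is more positive than that at the transition state of the trifluoromethyl member, -0.26 e. On C6, the charge on C6 at the transition state of the trifluoromethyl member, -0.03 e, is more positive than that at the transition state of the methoxy member, -0.10 e. Which of these charges goes with the barrier in this pair?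

In this pair the lower barrier in electronic energy above the separated molecules at ωB97M-V/def2-TZVP//B3LYP-D3(BJ)/def2-SVP in the gas phase goes with the less negative charge on C6 at the transition state.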